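`FC(F)c1cc[n:6][c:3]([N:8]=[N+:9]=[N-:1])c1`

A: On C3 of the six-membered ring sits the azide chain, and right beside C3 stands the ring nitrogen N6: `FC(F)c1cc[n:6][c:3]([N:8]=[N+:9]=[N-:1])c1>>FC(F)c1cc[n:6]2[n:1][n:9][n:8][c:3]2c1`.
B: What else does that ring carry?
A: A difluoromethyl group, on the ring carbon across from N6. One unsubstituted ring carbon separates it from C3, and it stands on neither reacting atom.
B: Walk me along the chain.
A: C3 carries N8, N8 is joined to N9, and N9 is joined to the end atom N1. As drawn, N9 bears the positive formal charge and N1 the negative one.
B: Which atom of the chain reaches the ring nitrogen?
A: The end atom. On the right of the arrow N1 is bonded to N6, while N8 stays on C3 throughout.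
B: What ring does that make?
A: The product has a five-membered ring fused to the six-membered ring. The two rings share C3 and N6, and N8, N9 and N1 make up the rest of the new ring.
B: How many bonds form, and how many break?
A: One forms, N6-N1, and nothing breaks as drawn. Reactant and product hold the same atoms, so this is a ring closure within one molecule.
B: And the two bonds along the chain?
A: C3-N8 is drawn single in the azide and lies in the fused ring in the product. N9-N1 is drawn double in the azide.
B: What about the formal charges on the right of the arrow?
A: The product as drawn carries none; the plus and minus of the azide chain are gone.
B: How high is the path that closes this ring?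
A: Each number in a solvent rests on single points at the gas-phase geometries, in electronic energy at B3LYP-D3(BJ)/def2-SVP, and is set against the gas phase; the barrier is counted from the minimum at the reactant end of the path; up to 0.5 kcal/mol counts as about the same.
B: For this ring closure the calculation gives a barrier of 20.6 kcal/mol in the gas phase.
A: In acetonitrile the conductor-like model lowers the barrier by 1.3 kcal/mol and SMD lowers it by 2.1 kcal/mol.
B: In toluene the conductor-like model lowers the barrier by 0.6 kcal/mol and SMD lowers it by 1.3 kcal/mol.
A: Acetonitrile leaves the barrier 0.7 kcal/mol below where toluene leaves it, both in the conductor-like model.
B: Charges are IAO charges.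
A: The labelled atoms are the ring nitrogen N6, the ring carbon C3 and the three azide nitrogens N8, N9 and N1; at them N6-N1 forms, C3-N8 gains double-bond character and N9-N1 loses bond order.
B: The labelled atoms bear 0.36 e less charge, whatever its sign, at the transition state than at the reactant end of the path.
A: Take 100 steps computed alike whose labelled atoms bear over 0.10 e less charge, signs aside, at the transition state: acetonitrile in the conductor-like model lowers the barrier in 31 of them, leaves it about the same in 36 and raises it in 33; this step is among the 31 with the lower barrier; in SMD acetonitrile lowers this step's barrier.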